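`CC(C)/C=N/[CH2:9][N+:7]#[C-:8]`

You have one bond to make, C9-C8, and one to break, C9-N7, in this reaction: `CC(C)/C=N/[CH2:9][N+:7]#[C-:8]>>CC(C)/C=N/[CH2:9][C:8]#[N:7]`. This step is classed by the bonds that change in it: a carbon-carbon bond forms and a carbon-nitrogen bond breaks; the other members are steps that start from one molecule, taken from a public data set and computed anew, that share this pattern. The sorting looks at the changing bonds and at which of them share an atom, at nothing beyond in the molecule; the members hold up to 10 non-hydrogen atoms.

What do you have on the left? One neutral molecule, an isocyanide. Start at C9, a methylene carbon with two hydrogens. It has two non-hydrogen neighbours: N7 and the nitrogen of an imine. That imine nitrogen is doubly bonded to a carbon that bears one hydrogen and an isopropyl group. And what does N7 carry? A formal positive charge and a triple bond to C8. C8 is the end atom of the chain, with a formal negative charge and no other neighbour. The two formal charges stand on adjacent atoms and cancel over the molecule.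

What is new on the right? C9-C8 forms and C9-N7 breaks, and C9 now bears C8 where it bore N7. C8 has C9 on one side and a triple bond to N7 on the other. N7 is now the end atom, the nitrogen of a cyano group, and neither C8 nor N7 carries a formal charge.

In this class one molecule passes through the saddle point; its barriers here are measured from the minimum at the reactant end of the path, at B3LYP-D3(BJ)/def2-SVP, gas phase, on that level's own geometries and harmonic frequencies. The zero-point energy is the vibrational energy left at absolute zero; the saddle point's share less the starting point's is added to the electronic barrier. In electronic energy the barrier is 37.7 kcal/mol, with zero-point energy 35.7 kcal/mol: this step's correction comes to -2.0 kcal/mol. -1.7 kcal/mol is the median correction over 135 of the class's steps, and -2.8 kcal/mol to -1.0 kcal/mol holds four in five of them; the step told here lies inside that range. With 1.7 kcal/mol taken off, the electronic barrier met the barrier with zero-point energy within 1.1 kcal/mol in at least four of five counted steps; the same serves for a further step of the class. 37.7 kcal/mol less 1.7 kcal/mol leaves 36.0 kcal/mol; computed: 35.7 kcal/mol; the gap, 0.3 kcal/mol, lies inside the margin.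

How often such an estimate holds was counted on some computed cases of the class; for further cases it may hold less often.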